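Take the step drawn as `c1cc(C[C:5]#[CH:1])co1.C[S:7][OH:2]>>C[S@:7](/[CH:1]=[CH:5]/Cc1ccoc1)=[O:2]` and start with its bonds: C5-H2 forms, C1-S7 forms and O2-H2 breaks. The step drawn here, read from left to right, is a syn addition of a sulfenic acid to an alkyne over five centres, giving the vinyl sulfoxide. Partner A is `[CH:1]#[C:5]Cc1ccoc1`, which bears C1 and C5, and partner B is `C[S:7][OH:2]`, which bears O2, H2 and S7.

Now read the structures with me. C1 is the end carbon of the triple bond and carries a hydrogen of its own. C5 is the inner carbon, and a methylene group links it to the ring. That ring has five atoms, one of them oxygen. On the other partner, S7 carries a methyl group and is bonded to O2, and O2 carries H2. In the product, C1 and C5 are joined by a double bond, S7 sits on C1, O2 stays on S7, now joined to it by a double bond, and H2 has moved over to C5.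

So what do you want to know? How long are these bonds at the saddle point? How far has each one come? Which partner gives up charge, and what does the whole step cost?

Start with the geometry. The optimised saddle point shows lengths of 1.48 Å for C5-H2 and 2.35 Å for C1-S7 and 1.14 Å for O2-H2 at the transition state. Now compare the two ends of the path, with O2-H2 measuring 0.98 Å at the reactant end of the path, then C5-H2 measuring 1.10 Å at the product end of the path and C1-S7 measuring 1.81 Å.

Turn now to how far each bond has come, and here by bond order is meant the Wiberg bond order in the IAO basis, by charge the IAO charge, at B3LYP-D3(BJ)/def2-SVP. In bond order, C5-H2 has covered 35% of the way to its product bond order at the transition state, O2-H2 has covered 36% of the way to its product bond order, and C1-S7 has covered 46% of the way to its product bond order. Where does that put the saddle point? The three forming and breaking bonds have made 39% of their change in bond order on average, and the saddle point is early.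

What about the two bonds to H2? Along the path O2-H2 and C5-H2 change together, and O2-H2 and C5-H2 are about equally far along at the transition state. Along the path the bonds change in one stage.

Which way does charge move? Partner B has given up 0.18 e of charge at the transition state, and partner A has taken up 0.18 e of charge at the transition state. Look at S7, with 0.32 e on S7 at the reactant end of the path and then 0.63 e on S7 at the transition state. Look also at C5, with -0.02 e on C5 at the reactant end of the path and then -0.17 e on C5 at the transition state.

Now for the energies, where energies are given in electronic energy at ωB97M-V/def2-TZVP//B3LYP-D3(BJ)/def2-SVP in the gas phase, unless something else is named, and a barrier is counted from the separated molecules. What does it cost to bend each partner into shape? In the calculation, the electronic distortion energy of partner A at B3LYP-D3(BJ)/def2-SVP in the gas phase, 18.3 kcal/mol, is larger than that of partner B, 16.8 kcal/mol. Set against that cost, the computed pair has an electronic interaction energy of -26.3 kcal/mol between the two distorted partners at the transition state at B3LYP-D3(BJ)/def2-SVP in the gas phase.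

How high is the climb, then? The calculation gives a barrier of 14.5 kcal/mol above the separated molecules, in electronic energy at ωB97M-V/def2-TZVP//B3LYP-D3(BJ)/def2-SVP in the gas phase. And where does the step end? You arrive at a reaction energy of -32.8 kcal/mol between the separate, relaxed molecules of the two sides, in electronic energy at ωB97M-V/def2-TZVP//B3LYP-D3(BJ)/def2-SVP in the gas phase.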